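`C1[N:6]=[N:7]1.C[N:5](C)[C:2](=O)O`

A ring of four atoms at the saddle point, C2, N5, N7 and N6, holds every bond change in this step: `C1[N:6]=[N:7]1.C[N:5](C)[C:2](=O)O>>C[N:5](C)[N:7]1C[N:6]1[C:2](=O)O`. On the left, `C1[N:6]=[N:7]1` is a three-membered ring of one carbon and the two nitrogens N6 and N7, joined to each other by a double bond. Its partner `C[N:5](C)[C:2](=O)O` has the dimethylamino nitrogen N5 on C2, the carbon of the acid group. On the right, the three-membered ring is still there, with N5 on N7 and C2 on N6. Reading the drawings across, N5-C2 breaks, N6-C2 forms, N7-N5 forms, and N6-N7 drops to a single bond. So the dimethylamino nitrogen and the acid group part company, and each ends up on one nitrogen of the ring.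

The saddle point and the minima on both sides were optimised at B3LYP-D3(BJ)/def2-SVP; every other level here is a single point on those geometries. How high is the barrier for this exchange of partners? And how far does that figure differ from level to level?

What follows is electronic energy at B3LYP-D3(BJ)/def2-SVP in the gas phase wherever nothing else is named, with each barrier counted from the separated molecules. For this step the calculation has a barrier in electronic energy above the separated molecules at B3LYP-D3(BJ)/def2-SVP in the gas phase that comes to 59.3 kcal/mol. The next single point, on the same basis set and with the dispersion term left out, gives a barrier in electronic energy above the separated molecules at B3LYP/def2-SVP//B3LYP-D3(BJ)/def2-SVP in the gas phase that comes to 65.3 kcal/mol. At B3LYP-D3(BJ)/def2-SVP, in electronic energy, the D3(BJ) dispersion term lowers the barrier, counted from the separated molecules, by 6.0 kcal/mol.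

The remaining level changes both the functional and the basis set. Its single point gives a barrier in electronic energy above the separated molecules at ωB97M-V/def2-TZVP//B3LYP-D3(BJ)/def2-SVP in the gas phase that comes to 63.4 kcal/mol. Set against B3LYP-D3(BJ)/def2-SVP, ωB97M-V/def2-TZVP//B3LYP-D3(BJ)/def2-SVP raises the barrier, counted from the separated molecules, by 4.1 kcal/mol, both in electronic energy in the gas phase.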